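`CC(=O)c1ccc([C:4]2=[C:8](Cl)[C:5](=[O:3])[C:10](=[O:2])[O:6]2)cc1>>CC(=O)c1ccc([C:4]([C:8](Cl)=[C:5]=[O:3])=[O:6])cc1.[C-:10]#[O+:2]`

`Cl[C:8]1=[C:4](C2OCCO2)[O:6][C:10](=[O:2])[C:5]1=[O:3]>>[O+:2]#[C-:10].Cl[C:8]([C:4](C1OCCO1)=[O:6])=[C:5]=[O:3]`

The two reactions shown share their class: either one, taken from left to right as drawn, is a loss of carbon monoxide from a furan-2,3-dione to an alpha-oxoketene.

Same core in both, so I write it once for the 4-acetylphenyl member and the 1,3-dioxolan-2-yl member. Left-hand side: a single molecule, a five-membered ring holding one oxygen. Going round that ring: C4, C8, C5, C10, O6, and back to C4. C4 and C8 share a double bond, C8 carries the chlorine, C5 carries O3 as a ketone oxygen, and C10 carries O2 and is bonded to O6. Right-hand side: two molecules, carbon monoxide and the alpha-oxoketene. Carbon monoxide is C10 and O2. The alpha-oxoketene is an open chain: O6, C4, C8, C5, O3.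

Gone on the right: O6-C10 and C10-C5 break, and the ring opens. No new connection between atoms appears. The right-hand side has new multiple bonds: O6-C4 rises to a double bond, C5-C8 rises to a double bond, C10-O2 rises to a triple bond, and C8-C4 drops to a single bond.

The changed group is the one on C4. In the 4-acetylphenyl member it is a benzene ring bonded to C4 through one ring carbon, with an acetyl group on the opposite ring carbon. In the 1,3-dioxolan-2-yl member it is a saturated five-membered ring with two oxygens. That ring is bonded to C4 through the carbon between the oxygens. On the left-hand side the group stands on C4, an atom whose bonds change, next to O6, an end of the broken O6-C10. On the right-hand side it stands on the same atom, now the ketone carbon of the alpha-oxoketene, bonded to O6 and C8.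

One definition serves both members: right-hand side less left-hand side, taken between the separate, relaxed molecules of the two sides; the structures of reactants and products were optimised once, in the gas phase, and both media use them; which member has the lower, that is the more negative, reaction energy is said only for differences above 1.0 kcal/mol; the reaction energies compared are electronic ones, from the single level B3LYP-D3(BJ)/def2-SVP.

Taken in the gas phase, the reaction energy is 28.8 kcal/mol in the 4-acetylphenyl member's case and 20.6 kcal/mol in the 1,3-dioxolan-2-yl member's: a difference of 8.2 kcal/mol, and the 1,3-dioxolan-2-yl member lies lower.

The 4-acetylphenyl member's reaction energy in a conductor-like polarizable continuum model of acetonitrile amounts to 30.7 kcal/mol, the 1,3-dioxolan-2-yl member's to 19.8 kcal/mol: the 1,3-dioxolan-2-yl member is lower in reaction energy by 10.9 kcal/mol.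

Run the 1,3-dioxolan-2-yl member's reaction forwards and the 4-acetylphenyl member's backwards, on paper: the energy of that exchange is the 1,3-dioxolan-2-yl member's reaction energy less the 4-acetylphenyl member's.

Putting the conductor-like model of acetonitrile in place of the gas phase shifts the 4-acetylphenyl member's reaction energy by +1.9 kcal/mol and the 1,3-dioxolan-2-yl member's by -0.8 kcal/mol; that takes the difference from -8.2 kcal/mol to -10.9 kcal/mol: a change of 2.7 kcal/mol.

For this class the count runs over 341 pairs, which draw on 235 reactions: a pair's difference changes by a median of 0.4 kcal/mol, against 1.7 kcal/mol for a reaction energy alone, both as sizes; in eight pairs out of ten the change is 1.0 kcal/mol or less; a lower member can be named in the gas phase in 196 pairs: in the conductor-like model of acetonitrile the same member is lower in 185, the other in 1, and the call is too close in 10; this pair is part of that count.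

In the case of one more pair from this class, take the difference as it stands in the gas phase and use that value in the conductor-like model of acetonitrile: eight pairs out of ten stay within 1.0 kcal/mol; the ranking is kept in 185 of 196 ranked pairs; for a single reaction energy the median shift is 1.7 kcal/mol, two times the difference's 0.4 kcal/mol or more; the counts compare one setting with the other and give no verdict on the continuum model.

In this pair the difference changes by 2.7 kcal/mol, outside the rule's 1.0 kcal/mol; in the gas phase as in the conductor-like model of acetonitrile, the lower reaction energy belongs to the 1,3-dioxolan-2-yl member.

How often such an estimate holds was counted on some computed cases of the class; for further cases it may hold less often.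

B3LYP-D3(BJ)/def2-SVP puts the gas-phase reaction energies too high: on the same geometries ωB97M-V/def2-TZVP gives +20.1 kcal/mol for the 4-acetylphenyl member and +14.4 kcal/mol for the 1,3-dioxolan-2-yl member.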